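Picture what the forecaster had on the desk: the drawn reactant `C=[C:4](/[N:2]=[N:1]/N)[CH:8]=O`, the drawn product `C=[C:4]=[N:2][N:1](N)[CH:8]=O`, the list of bonds that change, and the name of the method. What was missing? Every number of the calculation. You are in the same position for the next few minutes, so look at the structures with me.

The formyl carbon C8 sits on C4. In the product it sits on N1, the nitrogen that also carries the amino group. So C8-N1 forms and C4-C8 breaks. Between them, C4-N2 rises to a double bond and N2-N1 drops to a single bond. Which atoms take part? C4, N2, N1 and C8, and at the transition state these reacting atoms form a ring of four atoms.

How did the forecaster get from there to a barrier? It reasoned that a formyl group should migrate more easily than a plain alkyl group would. The forecaster pictured the lone pair on N1 attacking the carbonyl carbon, and it thought the carbonyl group could take up the developing charge. The amino group on N1 was thought to make that nitrogen a stronger nucleophile. Against this, the forecaster argued that the azo nitrogens would have to bend to close the small ring, and that the conjugation of the reactant would be lost on the way. Weighing these, it expected a barrier between easy and forbidding.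

And the look of the saddle point? The forecaster judged the product side to be the costlier one, and it concluded that the transition state should come late. It expected C4-C8 to be clearly stretched, and it expected C8-N1 to be partly made, with the acyl carbon closer to its destination.

Now the calculation, beginning with geometry. In the optimised reactant you find C4-C8 measuring 1.50 Å at the reactant end of the path. At the saddle point the same bond appears as C4-C8 measuring 1.99 Å at the transition state. For this breaking bond, the forecast of 2.02 Å for C4-C8 was 0.03 Å too long, which counts as a hit. What about the new bond? The saddle point has C8-N1 measuring 1.55 Å. The forecast of 1.82 Å for C8-N1 was 0.27 Å too long.

How far have the two bonds come? A word on definitions before that: the bond orders are of Wiberg's kind, in the IAO basis and the charges are IAO charges. On that scale C8-N1 has made 71% of its change in bond order at the transition state, and C4-C8 has made 57% of its change in bond order. Averaged, the two forming and breaking bonds have made 64% of their change in bond order on average. On the position of the saddle point, the blind forecast that the transition state would be late holds: the saddle point is late.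

That leaves the height of the climb. The convention is this: barriers are counted from the minimum at the reactant end of the path; unless something else is named they are given in electronic energy, in the gas phase, at B3LYP-D3(BJ)/def2-SVP. The shift of the formyl group comes with a 60.7 kcal/mol barrier in electronic energy above the minimum at the reactant end of the path at B3LYP-D3(BJ)/def2-SVP in the gas phase. Set against that number, the blind forecast of 37.0 kcal/mol for the barrier in electronic energy above the minimum at the reactant end of the path at B3LYP-D3(BJ)/def2-SVP in the gas phase was 23.7 kcal/mol too low.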